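The ketone on the left of `CCC[C:2]1=[C:7](Cl)[C@@H:3]2CC[C@H:1]1[C:6]2=[O:4]>>CCC[C:2]1=[CH:1]CC[CH:3]=[C:7]1Cl.[C-:6]#[O+:4]` carries a propyl group on C2 and a chlorine atom on C7, the two carbons of its carbon-carbon double bond, and each of these carbons stands next to a bridgehead: C2 is bonded to C1, and C7 to C3. The step drawn here, read from left to right, is a cheletropic loss of carbon monoxide from a cyclic ketone to a diene. The reactant `CCC[C:2]1=[C:7](Cl)[C@@H:3]2CC[C@H:1]1[C:6]2=[O:4]` is a bicyclic molecule with two bridgeheads, C1 and C3, each bearing one hydrogen. Three bridges join them: the carbonyl carbon C6 with its oxygen O4 is a bridge of one atom, C2 and C7 form a bridge of two atoms, and two methylene groups form the other bridge of two atoms. The six-membered ring of the molecule runs through C1, C2, C7, C3 and the two methylene groups, and the carbonyl bridge spans that ring from C1 to C3. The propyl group and the chlorine atom remain on C2 and C7 on both sides of the arrow, and the two methylene groups keep their bonds. Two bonds break, C3-C6 and C1-C6, and these are the two links of the carbonyl bridge to the bridgeheads. C6 and O4 leave as carbon monoxide `[C-:6]#[O+:4]`, in which C6-O4 is drawn as a triple bond in place of the double bond of the ketone. The remaining six-membered ring, `CCC[C:2]1=[CH:1]CC[CH:3]=[C:7]1Cl`, has two new double bonds: C2-C1 rises to a double bond, C3-C7 rises to a double bond, and C7-C2 drops to a single bond. C1 and C3 are now alkene carbons, each still bearing its one hydrogen. Counted from the reactant at its lowest located minimum; in this class one molecule passes through the saddle point; all at B3LYP-D3(BJ)/def2-SVP in the gas phase, the geometries and harmonic frequencies too. Zero-point energy is what a molecule's vibrations keep at absolute zero; a barrier takes in its change from starting point to saddle point. The barrier goes from 35.4 kcal/mol in electronic energy to 32.8 kcal/mol with zero-point energy: by -2.6 kcal/mol. Over 383 counted reactions of the class: a median of -2.5 kcal/mol, -2.8 kcal/mol to -2.3 kcal/mol for four in five. Among these reactions a correction of -2.5 kcal/mol brought the electronic barrier to the one with zero-point energy, within a margin of 0.3 kcal/mol, in at least four cases in five. What the median correction gives here, 32.9 kcal/mol, misses the computed 32.8 kcal/mol by 0.1 kcal/mol: inside the margin.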